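Read from `[N-:2]=[N+:6]=[O:3].C/[CH:1]=[CH:7]\C=O>>C[C@H:1]1[N:2]=[N:6][O:3][C@H:7]1C=O`, the bonds to be made are O3-C7 and N2-C1, and no bond is drawn as broken outright. As drawn, from left to right, this step is a 1,3-dipolar cycloaddition of nitrous oxide to an alkene. Nitrous oxide is the open chain N2, N6, O3, drawn with two double bonds, a formal negative charge on N2 and a formal positive charge on N6. Its partner is a four-carbon aldehyde whose double bond joins C1 and C7, with the methyl group and the aldehyde group drawn cis across it. C1 carries the methyl group and one hydrogen; C7 carries the aldehyde group and one hydrogen. The product is one neutral molecule, a five-membered ring running C1, N2, N6, O3, C7, in which C1 and C7 are drawn as stereocentres. On this side, O3-N6 drops to a single bond, C7-C1 drops to a single bond, and the formal charges are gone. Electronic energies in the gas phase are used throughout; reaction energies are differences between the separate, relaxed molecules of the two sides; both levels are run on one set of geometries, from B3LYP-D3(BJ)/def2-SVP. The reaction energy of this step is 1.9 kcal/mol at B3LYP/def2-SVP, -2.5 kcal/mol at B3LYP-D3(BJ)/def2-SVP: a shift of -4.4 kcal/mol; so the reaction energy changes sign with the level. Within the class, over 284 counted steps, shifts run from -6.1 kcal/mol to -4.0 kcal/mol in eight cases of ten, with a median of -5.0 kcal/mol; this step is among those counted and lies inside that span. As to a further step of the class, the reaction energy at B3LYP-D3(BJ)/def2-SVP is estimated as the one at B3LYP/def2-SVP less 5.0 kcal/mol, allowing 1.1 kcal/mol, as far as that span reaches from the median; the margin tells how well the one level can stand in for the other in this class, not how accurate either is. Worked on this step, 1.9 kcal/mol less 5.0 kcal/mol makes -3.1 kcal/mol, against -2.5 kcal/mol at B3LYP-D3(BJ)/def2-SVP, 0.6 kcal/mol away, inside the margin; the rule aside, 4.4 kcal/mol separates the value at B3LYP/def2-SVP from the value at B3LYP-D3(BJ)/def2-SVP. B3LYP-D3(BJ)/def2-SVP puts this step's reaction energy too high: on the same geometries ωB97M-V/def2-TZVP gives -9.6 kcal/mol.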